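In `C[CH2:7]C.N[CH:3]=[O:9]>>C[CH:7](C)[C@H:3](N)[OH:9]` the bonds to be made are C7-C3 and H7-O9, and the bond to be broken is C7-H7. In this step, as in every member of its class, a carbon-carbon bond forms, a hydrogen-oxygen bond forms, a carbon-hydrogen bond breaks and a carbon-oxygen double bond becomes a single bond; the members are steps that start from two molecules, all from a public data set and recomputed here. For the class it counts which bonds change and which of them share an atom, nothing else in the molecules; no member has more than 10 non-hydrogen atoms. The first molecule is propane, `C[CH2:7]C`, an open chain of three carbons. C7 is its central carbon, and it bears two methyl groups, the hydrogen H7 and one further hydrogen. The second molecule is formamide, `N[CH:3]=[O:9]`. Its carbon C3 bears an amino group, one hydrogen and the oxygen O9, joined to C3 by a double bond. H7 passes from C7 to O9, and C7 attaches to C3 in the same step. C3-O9 drops to a single bond. At the saddle point C7, H7, O9 and C3 form a ring of four atoms. New in the product, `C[CH:7](C)[C@H:3](N)[OH:9]`, is the C7-C3 bond, through which an isopropyl group stands on C3. C3 now bears that group, the amino group, one hydrogen and O9, and O9 bears the former H7 as a hydroxyl group. C3 is drawn with a defined configuration. In this class two molecules meet at the saddle point; its barriers here are measured from the separated molecules, at B3LYP-D3(BJ)/def2-SVP, gas phase, on that level's own geometries and harmonic frequencies. To the electronic barrier is added the change in zero-point energy, the energy that a molecule's vibrations keep even at absolute zero. In electronic energy the barrier is 78.3 kcal/mol, with zero-point energy 76.0 kcal/mol: this step's correction comes to -2.3 kcal/mol. In the 86 steps counted for this class the median correction is -2.0 kcal/mol, four in five from -2.9 kcal/mol to -1.0 kcal/mol; this step's correction lies inside that range. With only the electronic barrier of a further step in hand: take off 2.0 kcal/mol, keep 1.0 kcal/mol as margin; at least four of five counted steps lay inside. Here: 78.3 kcal/mol less 2.0 kcal/mol leaves 76.3 kcal/mol, against 76.0 kcal/mol computed: 0.3 kcal/mol apart, inside the margin.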